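`N=[C:8](N)[NH2:6].C/[CH:3]=[CH:9]\O`

Note to self, start with the drawing: in guanidine the central carbon C8 is double-bonded to an imine nitrogen and single-bonded to an unlabelled amino group and to the amino nitrogen N6, while in the enol a double bond joins C3, which bears a methyl group and a hydrogen, to C9, which bears a hydroxyl group and a hydrogen: `N=[C:8](N)[NH2:6].C/[CH:3]=[CH:9]\O>>[H]/N=[C:8](/N)[CH:3](C)[CH:9](O)[NH2:6]`. Sorted by what happens to the bonds, this step stands with steps that start from two molecules, from a public data set, recomputed alike, in which likewise a carbon-carbon bond forms, a carbon-nitrogen bond forms, a carbon-nitrogen bond breaks and a carbon-carbon double bond becomes a single bond. Membership goes by the changing bonds and by which of them share an atom, not by what else the molecules bear; the largest member has 10 non-hydrogen atoms. The methyl and hydroxyl groups are drawn on the same side of the enol double bond, and N6 bears two hydrogens. Each molecule brings one bonded pair of reacting atoms: guanidine brings C8 and N6, the enol brings C3 and C9. Two bonds form, C3-C8 and C9-N6. One bond breaks, C8-N6. C9-C3 drops to a single bond. At the saddle point, C3, C8, N6 and C9 form a ring of four atoms. The product `[H]/N=[C:8](/N)[CH:3](C)[CH:9]([NH2:6])O` is an open chain: C8 now bears C3 where it bore N6, C3 bears C8 beside its methyl group and hydrogen, and C9 carries the amino group of N6 beside its hydroxyl group and hydrogen. Electronic energies in the gas phase, barriers from the separated molecules; both levels on geometries from B3LYP-D3(BJ)/def2-SVP. 64.6 kcal/mol at B3LYP/def2-SVP, 57.6 kcal/mol at B3LYP-D3(BJ)/def2-SVP: this step's barrier moves by -7.0 kcal/mol between the two. Of its class 217 steps are computed alike: for them that move has a median of -7.1 kcal/mol, and eight of ten lie between -9.3 kcal/mol and -5.9 kcal/mol: this step lies inside that span. In eight of ten or more of these steps the class's median, added to the barrier at B3LYP/def2-SVP, gave the barrier at B3LYP-D3(BJ)/def2-SVP to within 2.2 kcal/mol: on a next step of the class computed alike allow for that much. With nothing added this step's barriers at B3LYP/def2-SVP and at B3LYP-D3(BJ)/def2-SVP lie 7.0 kcal/mol apart; with the median added the sum reads 57.5 kcal/mol and misses by 0.1 kcal/mol: within the allowance. This step is one of the 217 steps counted.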